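`O=C1CC[N+:3](=[CH2:5])[N-:1]1.C[C:2]#[C:9]c1ccccc1F`

What is the barrier of the step below, and how does its number depend on the starting point, the level of theory and the medium?

In one molecule the ring nitrogen N3 carries the positive charge and an exocyclic methylene carbon C5, while the neighbouring nitrogen N1 carries the negative charge and sits next to the ring carbonyl group. In the other molecule a triple bond joins C2, which bears a methyl group, to C9, which bears a phenyl ring with a fluorine ortho to the alkyne. The step as drawn is `O=C1CC[N+:3](=[CH2:5])[N-:1]1.C[C:2]#[C:9]c1ccccc1F>>C[C:2]1=[C:9](c2ccccc2F)[N:1]2C(=O)CC[N:3]2[CH2:5]1`. Two bonds form, C5-C2 and N1-C9, and C5-N3 drops to a single bond. As drawn, from left to right, this step is a 1,3-dipolar cycloaddition of an azomethine imine to an alkyne.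

The forecaster reasoned that the cyclic frame holds the dipole planar. It reasoned that the carbonyl group keeps N1 from being too basic. From this the dipole should be fairly reactive. The internal alkyne should be less accessible than a terminal one. The step should also run strongly downhill, since two new bonds and a conjugated alkene would replace a triple bond and a charge-separated dipole.

Energies are given in electronic energy at ωB97M-V/def2-TZVP//B3LYP-D3(BJ)/def2-SVP in the gas phase and a barrier is counted from the separated molecules, unless something else is named. The calculation assigns this step a barrier that comes to 9.6 kcal/mol in electronic energy above the separated molecules at ωB97M-V/def2-TZVP//B3LYP-D3(BJ)/def2-SVP in the gas phase. On the height of the climb, the blind forecast of 19.0 kcal/mol for the barrier in electronic energy above the separated molecules at ωB97M-V/def2-TZVP//B3LYP-D3(BJ)/def2-SVP in the gas phase turned out 9.4 kcal/mol too high.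

A second starting point is the complex of the two partners. Taken from there, the step has a barrier that comes to 19.0 kcal/mol in electronic energy above the complex of the two partners at ωB97M-V/def2-TZVP//B3LYP-D3(BJ)/def2-SVP in the gas phase. Counted from the complex of the two partners the barrier in electronic energy at B3LYP-D3(BJ)/def2-SVP in the gas phase is 11.5 kcal/mol higher than counted from the separated molecules. One caution: in a basis of this size each partner borrows the other's basis functions once the two are close, which lowers the complex and the transition state by a few kcal/mol against the separated molecules (basis-set superposition).

Now the level of theory. Keeping the structures of the saddle point and of the minima on both sides as B3LYP-D3(BJ)/def2-SVP gave them, the barrier in electronic energy above the separated molecules in the gas phase is 3.2 kcal/mol at B3LYP-D3(BJ)/def2-SVP, 2.8 kcal/mol at PBE0-D3(BJ)/def2-SVP, 9.2 kcal/mol at ωB97X-D/6-311+G(d,p), 6.7 kcal/mol at ωB97X-D/def2-SVP and 9.6 kcal/mol at ωB97M-V/def2-TZVP. One comparison at a time, set against B3LYP-D3(BJ)/def2-SVP, PBE0-D3(BJ)/def2-SVP//B3LYP-D3(BJ)/def2-SVP moves the barrier, counted from the separated molecules, by 0.4 kcal/mol: the two values count as about the same; both barriers are in electronic energy in the gas phase. Next, set against B3LYP-D3(BJ)/def2-SVP, ωB97X-D/def2-SVP//B3LYP-D3(BJ)/def2-SVP raises the barrier, counted from the separated molecules, by 3.5 kcal/mol; both barriers are in electronic energy in the gas phase. In the same way, set against B3LYP-D3(BJ)/def2-SVP, ωB97X-D/6-311+G(d,p)//B3LYP-D3(BJ)/def2-SVP raises the barrier, counted from the separated molecules, by 6.0 kcal/mol; both barriers are in electronic energy in the gas phase.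

Continuum solvent comes last. Going from the gas phase to a conductor-like polarizable continuum model of acetonitrile at B3LYP-D3(BJ)/def2-SVP, in electronic energy, raises the barrier, counted from the separated molecules, by 4.1 kcal/mol, and going from the gas phase to the SMD (solvation model based on density) continuum model of acetonitrile at B3LYP-D3(BJ)/def2-SVP, in electronic energy, raises the barrier, counted from the separated molecules, by 4.2 kcal/mol. The second solvent gets the same treatment. Going from the gas phase to a conductor-like polarizable continuum model of toluene at B3LYP-D3(BJ)/def2-SVP, in electronic energy, raises the barrier, counted from the separated molecules, by 2.2 kcal/mol, and going from the gas phase to the SMD (solvation model based on density) continuum model of toluene at B3LYP-D3(BJ)/def2-SVP, in electronic energy, raises the barrier, counted from the separated molecules, by 2.9 kcal/mol.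

The path ends with a reaction energy of -45.8 kcal/mol in electronic energy between the minima at the two ends of the path at ωB97M-V/def2-TZVP//B3LYP-D3(BJ)/def2-SVP in the gas phase. The same path has a reaction energy of -44.6 kcal/mol in electronic energy between the minima at the two ends of the path at B3LYP-D3(BJ)/def2-SVP in the gas phase. The two sides have a reaction energy of -56.5 kcal/mol in electronic energy between the separate, relaxed molecules of the two sides at ωB97M-V/def2-TZVP//B3LYP-D3(BJ)/def2-SVP in the gas phase. The blind forecast of -48.0 kcal/mol for the reaction energy in electronic energy between the separate, relaxed molecules of the two sides at ωB97M-V/def2-TZVP//B3LYP-D3(BJ)/def2-SVP in the gas phase turned out 8.5 kcal/mol too high.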